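`CC[N:4]=[N+:9]=[N-:7].COC(=O)CC[C:1]#[CH:3]>>CC[n:4]1[n:9][n:7][c:1](CCC(=O)OC)[cH:3]1`

`CC[N:4]=[N+:9]=[N-:7].c1ccc(C[C:1]#[CH:3])nc1>>CC[n:4]1[n:9][n:7][c:1](Cc2ccccn2)[cH:3]1`

Each of the two reactions drawn here, read from left to right, is a 1,3-dipolar cycloaddition of an azide to an alkyne.

The single change between the two structures lies in the alkyne: the (methoxycarbonyl)methyl member carries a (methoxycarbonyl)methyl group where the 2-pyridyl member carries a 2-pyridyl group. The azide in both is ethyl azide, a chain of three nitrogens with the ethyl group on N4, the formal positive charge on N9 in the centre and the formal negative charge on N7 at the free end. Each alkyne is terminal: C3 bears a hydrogen, and C1 bears a methylene carbon. That methylene carbon holds the changed group, which stands one carbon away from C1, an atom that gains a bond. In the (methoxycarbonyl)methyl member the group is a second methylene ending in a methyl ester; in the 2-pyridyl member it is a pyridine ring attached through the ring carbon beside the ring nitrogen. In both reactions two bonds form, N4-C3 and N7-C1, and no bond breaks. C3-C1, drawn triple in the alkyne, becomes a ring bond of the product. Each product is a triazole, a ring of the five atoms N4, N9, N7, C1 and C3, with the ethyl group on N4, a hydrogen on C3 and the methylene carbon with its group on C1.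

The energies at both levels rest on the geometries optimised at B3LYP-D3(BJ)/def2-SVP; no lower barrier is named where the two lie within 1.0 kcal/mol; the numbers compared are electronic energies in the gas phase; for either member a barrier is the height above the separated molecules. The barriers at B3LYP-D3(BJ)/def2-SVP are 12.8 kcal/mol for the (methoxycarbonyl)methyl member and 14.6 kcal/mol for the 2-pyridyl member; the gap is 1.8 kcal/mol, and the lower barrier is the (methoxycarbonyl)methyl member's. For the (methoxycarbonyl)methyl member the barrier at B3LYP-D3(BJ)/def2-TZVP is 18.1 kcal/mol, for the 2-pyridyl member it is 18.3 kcal/mol; at 0.2 kcal/mol apart the two are too close to call. Going from B3LYP-D3(BJ)/def2-SVP to B3LYP-D3(BJ)/def2-TZVP, the barrier of the (methoxycarbonyl)methyl member moves by +5.3 kcal/mol, that of the 2-pyridyl member by +3.7 kcal/mol; with its sign, as the 2-pyridyl member's barrier less the (methoxycarbonyl)methyl member's, the gap reads +1.8 kcal/mol and then +0.2 kcal/mol: a move of 1.6 kcal/mol. Over 420 counted pairs, made of 327 reactions of this class, a barrier's move has a median size of 3.9 kcal/mol, a gap's move one of 0.3 kcal/mol, and eight of ten gaps move by no more than 0.7 kcal/mol; where the gap is called at B3LYP-D3(BJ)/def2-SVP, in 226 pairs, the order holds at B3LYP-D3(BJ)/def2-TZVP in 183, turns in 1 and is too close to call in 42; this pair is among those counted. Where a further pair of the class comes in, what the gap is at B3LYP-D3(BJ)/def2-SVP serves as the estimate at B3LYP-D3(BJ)/def2-TZVP, and 0.7 kcal/mol is what eight of ten keep within; a single barrier is another matter: its median move, 3.9 kcal/mol, is at least twice the gap's, 0.3 kcal/mol; these numbers leave aside how near either level comes to the truth. For this pair the gap's move is 1.6 kcal/mol: beyond the 0.7 kcal/mol of eight in ten; the pair's order, called at B3LYP-D3(BJ)/def2-SVP, comes too close to call at B3LYP-D3(BJ)/def2-TZVP.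

How often such an estimate holds was counted on some computed cases of the class; for further cases it may hold less often.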